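Start with the bonds: in `FC(F)(F)c1cccc([C:6]#[N+:7][O-:3])c1.[CH:5]#[CH:4]>>FC(F)(F)c1cccc(-[c:6]2[n:7][o:3][cH:4][cH:5]2)c1`, you have to make C6-C5 and O3-C4. As drawn, from left to right, this step is a 1,3-dipolar cycloaddition of a nitrile oxide to an alkyne. And what has to break? No atom leaves its partner here. C6-N7 and C5-C4 are triple bonds on the left and ring bonds on the right.

What are the two molecules? On the left you have `[O-:3][N+:7]#[C:6]c1cccc(C(F)(F)F)c1`, a nitrile oxide. Its reacting chain runs C6, N7, O3: C6 is triple-bonded to N7, N7 carries a formal positive charge, and O3, singly bonded to N7, carries a formal negative charge. C6 also bears a benzene ring, and that ring holds a trifluoromethyl group meta to C6. The partner is `[CH:5]#[CH:4]`, acetylene, in which C5 and C4 each carry one hydrogen. Which carbon meets which atom? C5 meets C6, and C4 meets O3. The two ends of acetylene are alike as drawn, and the labels alone tell them apart.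

On the right stands `FC(F)(F)c1cccc(-[c:6]2[cH:5][cH:4][o:3][n:7]2)c1`, an isoxazole, a five-membered ring with no formal charges. Go round it from C6: N7, O3, C4, C5, and back to C6. What sits on each ring atom? C6 bears the benzene ring, C4 and C5 bear their hydrogens, and N7 and O3 bear nothing beyond their two ring neighbours.

Reaction energies are differences between the separate, relaxed molecules of the two sides; the geometries come from B3LYP-D3(BJ)/def2-SVP and stay the same at both levels; the energies are electronic, in the gas phase. This step's reaction energy reads -78.7 kcal/mol at B3LYP/def2-SVP and -83.5 kcal/mol at B3LYP-D3(BJ)/def2-SVP; the shift is -4.8 kcal/mol. Over 373 counted steps of this class, the shift has a median of -6.9 kcal/mol, eight of ten from -8.4 kcal/mol to -5.3 kcal/mol; among those counted, this step lies over that span. On a further step of the class, the reaction energy at B3LYP-D3(BJ)/def2-SVP is estimated as the one at B3LYP/def2-SVP less 6.9 kcal/mol, with a margin of 1.6 kcal/mol (how far that span reaches from its median); what the margin covers is the shift's spread among the counted steps, not the error of either level. For this step the rule yields -78.7 kcal/mol less 6.9 kcal/mol, that is -85.6 kcal/mol; at B3LYP-D3(BJ)/def2-SVP the calculation gives -83.5 kcal/mol; the difference, 2.1 kcal/mol, is outside the margin; taken over unchanged, the value at B3LYP/def2-SVP would lie 4.8 kcal/mol from the one at B3LYP-D3(BJ)/def2-SVP.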